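`O=[C:3]1[CH:4]=[C:6](c2ccccc2)[C@H:2]1C1OCCO1`

The one change: the group on C2 is 1,3-dioxolan-2-yl in `O=[C:3]1[CH:4]=[C:6](c2ccccc2)[C@H:2]1C1OCCO1` and phenoxy in `O=[C:3]1[CH:4]=[C:6](c2ccccc2)[C@@H:2]1Oc1ccccc1`. The 1,3-dioxolan-2-yl group is joined to C2 through a carbon atom, the phenoxy group through an oxygen atom. Everything else is shared: the four-membered ring, the ketone carbonyl, the phenyl group.

Written out for the 1,3-dioxolan-2-yl member, the step is `O=[C:3]1[CH:4]=[C:6](c2ccccc2)[C@H:2]1C1OCCO1>>O=[C:3]=[CH:4]/[C:6](c1ccccc1)=[CH:2]/C1OCCO1`. Reading the drawing: C3-C2 breaks and the ring opens. C3-C4 rises to a double bond, which gives the ketene end with the carbonyl oxygen. C6-C2 rises to a double bond, and C4-C6 drops to a single bond. The changed group sits directly on a reacting atom, at one end of the only bond that breaks.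

Questions to carry along. What does swapping a carbon-bound ring for an oxygen-bound aryl group on that atom do to the barrier? What charge sits on C2 and on C3 at the transition state? Where does each step end?

Energies next. Energies are given in electronic energy at ωB97M-V/def2-TZVP//B3LYP-D3(BJ)/def2-SVP in the gas phase, unless something else is named, and a barrier is counted from the reactant at its lowest located minimum. Setting the two groups side by side, from the 1,3-dioxolan-2-yl member to the phenoxy member the barrier in electronic energy above the reactant at its lowest located minimum at ωB97M-V/def2-TZVP//B3LYP-D3(BJ)/def2-SVP in the gas phase goes down by 3.4 kcal/mol, from 28.6 kcal/mol to 25.2 kcal/mol.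

Now the two transition states. The bond to ask about is C3-C2, the one that breaks, with the varied group on its C2 end. Charges are IAO charges and bond orders are Wiberg bond orders in the IAO basis, at B3LYP-D3(BJ)/def2-SVP. Start at the atom carrying the group: the charge on C2 at the transition state of the 1,3-dioxolan-2-yl member, -0.27 e, is more negative than that at the transition state of the phenoxy member, -0.04 e. Then across the breaking bond to the carbonyl carbon: the charge on C3 at the transition state of the 1,3-dioxolan-2-yl member, 0.39 e, is more positive than that at the transition state of the phenoxy member, 0.36 e.

Where along the path does the saddle point sit in each member? The transition state is central in both members.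

And the end of the step, the open-chain ketene with the group on its new double bond? The reaction energy in electronic energy between the separate, relaxed molecules of the two sides at ωB97M-V/def2-TZVP//B3LYP-D3(BJ)/def2-SVP in the gas phase for the 1,3-dioxolan-2-yl member, 2.4 kcal/mol, and that for the phenoxy member, 2.5 kcal/mol, are about the same.

Note for later: the barrier in electronic energy above the reactant at its lowest located minimum at B3LYP-D3(BJ)/def2-SVP in the gas phase for the phenoxy member, 21.8 kcal/mol, is lower than that for the 1,3-dioxolan-2-yl member, 26.6 kcal/mol.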